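We begin with what the forecaster has on the board: the two sides of the step and the bonds that change, and no number of any kind. We write the step out: `C[C:9]1=[CH:3][CH2:8][S:1](=O)(=O)[CH2:6][CH:4]=[C:5]1c1cc(F)cc(F)c1>>C/[C:9]([CH:3]=[CH2:8])=[C:5](\c1cc(F)cc(F)c1)[CH:4]=[CH2:6].O=[S:1]=O`. As drawn, from left to right, this step is a cheletropic loss of sulfur dioxide from a 2,7-dihydrothiepine 1,1-dioxide to a hexa-1,3,5-triene whose middle double bond is cis along the chain. In the triene that forms, the chain runs cis through the middle double bond, so the two other groups on that bond, one of them a methyl group, stand cis to each other; whether the bond is labelled E or Z depends only on the priority ranks of its groups.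

Let us read the drawing slowly. The reactant is a seven-membered ring that holds one sulfur atom. S1 is bonded to the two methylene carbons C6 and C8 and carries two oxygen atoms. The methyl group stands on C9 and the difluorophenyl group on C5. As drawn, C8-S1 and C6-S1 break, C8-C3, C9-C5 and C4-C6 rise to double bonds, and C3-C9 and C5-C4 drop to single bonds.

From here we follow the forecaster. The forecaster reasoned that both carbon-sulfur bonds would break in one transition state. The forecaster argued that the groups on C9 and C5 would act mainly through conjugation. The methyl group should slightly ease the loss of electron density from the C8 side. The difluorophenyl group should stabilise the growing triene on the C4-C6 side. The forecaster expected C6-S1 to stretch a little further than C8-S1, and both lengths should stay close to one another. The forecaster assumed that the seven-membered ring would give the barrier no dramatic relief. The forecaster concluded that the transition state would be balanced between reactant and product geometry, and it judged that central.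

Now we turn to the calculation and stay with geometry for a while. The starting ring has C8-S1 at 1.85 Å at the reactant end of the path and C6-S1 at 1.85 Å. We look for the saddle point of this step, and the calculation locates one with a single imaginary frequency of 244i cm-1. The optimised structure has C8-S1 at 2.31 Å at the transition state. The forecast of 2.33 Å for C8-S1 was 0.02 Å too long, which counts as a hit. On the other side of the sulfur atom stands C6-S1 at 2.49 Å. The forecast of 2.38 Å for C6-S1 was 0.11 Å too short, which counts as a hit. Turning to the motion along the mode itself, of the stretching of the two breaking bonds in the imaginary mode, C8-S1 makes up 65%.

Next we want energies. For these, energies are given in free energy (low modes after Grimme, 1 atm) at ωB97M-V/def2-TZVP//B3LYP-D3(BJ)/def2-SVP in the gas phase, unless something else is named, and a barrier is counted from the reactant at its lowest located minimum. Across the whole step the calculation has a reaction energy of 5.1 kcal/mol in free energy (low modes after Grimme, 1 atm) between the separate, relaxed molecules of the two sides at ωB97M-V/def2-TZVP//B3LYP-D3(BJ)/def2-SVP in the gas phase. The climb to the saddle point comes out as a barrier of 36.1 kcal/mol in free energy (low modes after Grimme, 1 atm) above the reactant at its lowest located minimum at ωB97M-V/def2-TZVP//B3LYP-D3(BJ)/def2-SVP in the gas phase. The blind forecast of 30.0 kcal/mol for the barrier in free energy (low modes after Grimme, 1 atm) above the reactant at its lowest located minimum at ωB97M-V/def2-TZVP//B3LYP-D3(BJ)/def2-SVP in the gas phase was 6.1 kcal/mol too low.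

That leaves the look of the transition state. Bond orders are Wiberg bond orders in the IAO basis and charges are IAO charges, at B3LYP-D3(BJ)/def2-SVP. The two breaking bonds stand at C8-S1 with a bond order of 0.30 at the transition state and C6-S1 with a bond order of 0.20. Around the ring we read C8-C3 with a bond order of 1.48, C9-C5 with a bond order of 1.41 and C4-C6 with a bond order of 1.58, and beside them C3-C9 with a bond order of 1.33 and C5-C4 with a bond order of 1.27. The sulfur atom shows S1 with a charge of 1.90 e at the reactant end of the path and S1 with a charge of 1.46 e at the transition state. C8-S1 stands at 61% of its change in bond order, and C6-S1 stands at 72% of its change in bond order. The two breaking bonds have made 67% of their change in bond order on average, with a synchronicity of 0.92 at the transition state. Along the path the bonds change in one stage. The blind forecast that the transition state would be central does not hold: the transition state is late.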